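In the reaction as drawn, `C[C:3]#[N+:4][CH-:8]/[CH:6]=[C:1](/Cc1ccccc1)[CH3:9]>>C/[CH:3]=[N:4]/[CH:8]=[CH:6]\[C:1](Cc1ccccc1)=[CH2:9]`, C3 carries a methyl group and is triply bonded to N4, whereas C1 carries a benzyl group and the methyl carbon C9, one of whose hydrogens is named H9.

The step drawn here, read from left to right, is a [1,6] shift of hydrogen from a methyl group, cis to the dipole on the far carbon of the vinyl group, to the nitrile carbon of a C-vinyl nitrile ylide, giving a 2-azatriene.

The reactant `C[C:3]#[N+:4][CH-:8]/[CH:6]=[C:1](\[CH3:9])Cc1ccccc1` is a nitrile ylide with a formal positive charge on N4 and a formal negative charge on C8. C8 bears one hydrogen and is joined to C6, which bears one hydrogen and is doubly bonded to C1. The product `[CH2:9]=[C:1](/[CH:6]=[CH:8]\[N:4]=[CH:3]\C)Cc1ccccc1` is an azatriene, an uncharged open chain that runs from C3 through N4, C8, C6 and C1 to C9. On the product side, H9-C3 forms and H9-C9 breaks, as H9 passes from C9 to C3. C3 now bears the methyl group and the former H9 and is doubly bonded to N4. C9 is a methylene end: C9-C1 rises to a double bond. C1-C6 drops to a single bond, and C6-C8 rises to a double bond.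

A reaction energy is the difference between the reactant and the product, each at its lowest located minimum; electronic energies in the gas phase are used throughout; both levels are run on one set of geometries, from B3LYP-D3(BJ)/def2-SVP.

From B3LYP-D3(BJ)/def2-SVP to ωB97M-V/def2-TZVP this step's reaction energy goes from -22.6 kcal/mol to -26.8 kcal/mol; the shift is -4.2 kcal/mol.

For this class (166 counted steps), the same change of level shifts the reaction energy by -4.0 kcal/mol in the median, by -5.5 kcal/mol to -2.6 kcal/mol in eight of ten; this step, one of those counted, lies inside that span.

With a further step of this class in hand, take 4.0 kcal/mol off the value at B3LYP-D3(BJ)/def2-SVP, and the result estimates that step's reaction energy at ωB97M-V/def2-TZVP, with a margin of 1.5 kcal/mol (how far that span reaches from its median); such a margin covers the move from one level to the other and says nothing of the error left at the second.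

Applied to this step, the rule turns -22.6 kcal/mol into -26.6 kcal/mol (less 4.0 kcal/mol), where ωB97M-V/def2-TZVP gives -26.8 kcal/mol, a gap of 0.2 kcal/mol, inside the margin; the rule aside, 4.2 kcal/mol separates the value at B3LYP-D3(BJ)/def2-SVP from the value at ωB97M-V/def2-TZVP.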